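`CC[C:3]1=[CH:8][CH2:9][C:1](=[O:5])[C@@H:4]1C>>CC/[C:3]([CH:8]=[CH2:9])=[CH:4]\C.[C-:1]#[O+:5]`

`CCC(=O)[C:3]1=[CH:8][CH2:9][C:1](=[O:5])[C@@H:4]1C>>CCC(=O)/[C:3]([CH:8]=[CH2:9])=[CH:4]\C.[C-:1]#[O+:5]`

Taken from left to right as drawn, each of the two reactions is a cheletropic loss of carbon monoxide from a cyclic ketone to a diene.

The single change between the two structures is the group on C3: an ethyl group in the ethyl member, a propanoyl group in the propanoyl member. The rest of the drawing reads the same for both. On the left-hand side stands one molecule, a five-membered ring ketone. Its ring runs C1, C9, C8, C3, C4 and back to C1, with O5 double-bonded to C1 and a ring double bond between C8 and C3. On the right-hand side stand two molecules: an open-chain diene, and carbon monoxide made up of C1 and O5. Gone are C9-C1 and C4-C1, and the ring is open. C9-C8 rises to a double bond, and C3-C4 rises to a double bond. C8-C3 drops to a single bond. C1-O5 rises to a triple bond. The changed group stands on C3 on both sides, an atom whose bonds change, and C3 is an inner carbon of the diene. The ethyl group is joined to C3 through its methylene carbon, the propanoyl group through its carbonyl carbon. On the left-hand side C3 is bonded to C4, one end of the broken C4-C1 bond, and it stands two bonds from C1.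

A reaction energy is, for both members, the difference between the separate, relaxed molecules of the two sides, left-hand side subtracted from right-hand side; the four reaction energies are electronic energies, computed at B3LYP-D3(BJ)/def2-SVP; which member has the lower, that is the more negative, reaction energy is said only for differences above 1.0 kcal/mol; structures are not part of the comparison: reactants and products are the gas-phase ones in both media.

Taken in the gas phase, the reaction energy is 30.0 kcal/mol in the ethyl member's case and 33.8 kcal/mol in the propanoyl member's: a difference of 3.8 kcal/mol, and the ethyl member lies lower.

The ethyl member has a reaction energy of 31.0 kcal/mol in a conductor-like polarizable continuum model of toluene, the propanoyl member one of 35.3 kcal/mol: a difference of 4.3 kcal/mol, and the ethyl member lies lower.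

The difference, the propanoyl member's reaction energy less the ethyl member's, is what a formal exchange would cost or give: the propanoyl member's reaction forwards together with the ethyl member's backwards.

On going from the gas phase to the conductor-like model of toluene the reaction energy of the ethyl member shifts by +1.0 kcal/mol, the one of the propanoyl member by +1.5 kcal/mol; with its sign, the difference is +3.8 kcal/mol before and +4.3 kcal/mol after the change, 0.5 kcal/mol apart.

From 264 reactions of this class 320 pairs were formed and counted: by size, reaction energies shift by 1.3 kcal/mol in the median and differences change by 0.2 kcal/mol; eight in ten differences change by no more than 0.4 kcal/mol; of 192 pairs with a lower member in the gas phase, that member is still the lower in the conductor-like model of toluene in 178, the other one in none, and the call is too close in 14; the pairs counted for the class include this pair.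

Given a further pair from this class, estimate the difference in the conductor-like model of toluene by the one in the gas phase; eight times out of ten the two lie within 0.4 kcal/mol; in 178 of the 192 ranked pairs the lower member stays the same; one reaction energy alone shifts by 1.3 kcal/mol in the median, at least double the 0.2 kcal/mol of a difference; the counts compare one setting with the other and give no verdict on the continuum model.

This pair's own difference changes by 0.5 kcal/mol between the two settings, outside the rule's 0.4 kcal/mol; in the gas phase as in the conductor-like model of toluene, the lower reaction energy belongs to the ethyl member.

How often such an estimate holds was counted on some computed cases of the class; for further cases it may hold less often.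

On the same geometries the more reliable ωB97M-V/def2-TZVP gives gas-phase reaction energies of +25.8 kcal/mol for the ethyl member and +28.9 kcal/mol for the propanoyl member.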